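`C[C@@H](c1ccc([N+](=O)[O-])cc1)[CH:7]=[O+:6][BH3-:8]`

Make H8-C7, break B8-H8: those are the bonds that form and break in `C[C@@H](c1ccc([N+](=O)[O-])cc1)[CH:7]=[O+:6][BH3-:8]>>C[C@@H](c1ccc([N+](=O)[O-])cc1)[CH2:7][O:6][BH2:8]`. As drawn, from left to right, this step is a hydride shift from boron to carbon in the Lewis adduct of a borane and a carbonyl compound.

Left side: the carbonyl partner is an aldehyde, with C7 carrying one hydrogen of its own and double-bonded to O6. O6 is also bonded to B8 and carries a formal plus charge. B8 holds three hydrogens, H8 among them, and carries a formal minus charge. The remaining substituent on C7 is a stereocentre: a carbon bearing a methyl group, a hydrogen and a benzene ring, and that ring has a nitro group para to the point of attachment.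

Right side: a neutral alkoxyborane, an isomer of the adduct, with the same atoms in a new arrangement. The former H8 is now bonded to C7, and C7 is a methylene carbon with two hydrogens. C7-O6 drops to a single bond. B8 has two hydrogens and O6 as its three partners. The formal charges on O6 and B8 are gone.

The geometries come from B3LYP-D3(BJ)/def2-SVP and stay the same at both levels; the comparison is of electronic energies in the gas phase; by reaction energy is meant the difference between the reactant and the product, each at its lowest located minimum. For this step the calculation gives a reaction energy of -42.8 kcal/mol at M06-2X/def2-TZVP and of -40.2 kcal/mol at ωB97M-V/def2-TZVP: a shift of +2.6 kcal/mol. For this class (253 counted steps), the shift has its median at +2.2 kcal/mol; +1.8 kcal/mol to +2.6 kcal/mol holds eight of ten; this step is among those counted and lies at the upper end of that span. With a further step of this class in hand, add 2.2 kcal/mol to its reaction energy at M06-2X/def2-TZVP to estimate the one at ωB97M-V/def2-TZVP, give or take 0.4 kcal/mol, that span's farthest reach from its median; such a margin covers the move from one level to the other and says nothing of the error left at the second. On this step: -42.8 kcal/mol plus 2.2 kcal/mol gives -40.6 kcal/mol; the value computed at ωB97M-V/def2-TZVP is -40.2 kcal/mol, 0.4 kcal/mol away, inside the margin.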